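Which bonds change in the step `C/[CH:4]=[CH:6]/[CH-:5][N+:2]#[C:7]c1ccncc1>>C[C@H:4]1[CH:6]=[CH:5][N:2]=[C:7]1c1ccncc1`, where does its transition state lie, and how high is its barrier?

One bond has to form, C7-C4, and no bond has to break. Three drawn bonds are rewritten around it: C7-N2 drops to a double bond, C6-C4 drops to a single bond, and C5-C6 rises to a double bond. The positive charge on N2 and the negative charge on C5 are gone in the product, which is neutral as drawn. The product holds a five-membered ring.

Now the groups on the reacting atoms. C4 carries a methyl group and one hydrogen, and it is a stereocentre in the product. C7 carries the pyridine ring, attached through the ring carbon opposite the ring nitrogen. C5 and C6 carry one hydrogen each.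

As drawn, from left to right, this step is a 1,5-electrocyclisation of a C-vinyl nitrile ylide.

Several questions are open at this stage, and by bond order is meant the Wiberg bond order in the IAO basis, by charge the IAO charge, at B3LYP-D3(BJ)/def2-SVP. How long is the forming bond at the transition state, and how much of it exists there? The optimised saddle point shows C7-C4 measuring 2.44 Å at the transition state, and the path ends with C7-C4 measuring 1.52 Å at the product end of the path. The calculation finds a bond order of 0.31 for C7-C4 at the transition state, and C7-C4 has made 25% of its change in bond order.

How far have the rewritten bonds moved at that point? The same structure has a bond order of 1.84 for C7-N2, a bond order of 1.55 for C6-C4 and a bond order of 1.34 for C5-C6. The bond C5-N2 is drawn single on both sides of the arrow, and the saddle point gives it a bond order of 1.41 for C5-N2.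

Does charge build up on the two carbons that are closing? C7 carries a charge of 0.01 e on C7 at the reactant end of the path and a charge of 0.02 e on C7 at the transition state. C4 carries a charge of -0.13 e on C4 at the reactant end of the path and a charge of -0.14 e on C4 at the transition state.

Where does this structure lie between reactant and product? The transition state is early. The path runs in one stage.

How high is the climb, and where does the step end? The setting, unless another is named: free energy (harmonic, 1 atm), B3LYP-D3(BJ)/def2-TZVP//B3LYP-D3(BJ)/def2-SVP, the gas phase, with a barrier measured from the reactant at its lowest located minimum. The calculation gives a barrier of 14.1 kcal/mol above the reactant at its lowest located minimum, in free energy (harmonic, 1 atm) at B3LYP-D3(BJ)/def2-TZVP//B3LYP-D3(BJ)/def2-SVP in the gas phase. The step ends with a reaction energy of -32.6 kcal/mol between the reactant and the product, each at its lowest located minimum, in free energy (harmonic, 1 atm) at B3LYP-D3(BJ)/def2-TZVP//B3LYP-D3(BJ)/def2-SVP in the gas phase. For steps of this kind the more reliable ωB97M-V/def2-TZVP puts the reaction energy about 10 kcal/mol lower than B3LYP-D3(BJ)/def2-TZVP does, which would make it about -43 kcal/mol in free energy for this step.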